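Picture what the forecaster had on the desk: two drawn reactants, two drawn products, and the list of bonds that change. No geometry of the saddle point, no energy, no bond order. You can read the same drawings yourself. The reactants are `C[OH:6]` and `[H]/N=[C:2](C)\[C:5](C)=N\[H]`; the products are `[H]/N=[C:5](\C)[O:6]C` and `[H]/N=[CH:2]/C`. Between these drawings H6-C2 forms and O6-C5 forms, while O6-H6 breaks and C2-C5 breaks. The reacting atoms H6, C2, C5 and O6 make a ring of four atoms at the transition state.

How did the reasoning go from there? The forecaster reasoned that a ring this small, with a hydrogen, an oxygen and two carbons all bonding at once, would give poor orbital overlap. It reasoned that the two imine nitrogens should help somewhat by taking up electron density at their carbons. The forecaster judged the carbon-carbon bond to be strong in spite of its polarised neighbours, and it thought that the hydroxyl bond would give up its hydrogen reluctantly. The forecaster concluded that the breaking bonds would dominate the cost, and its guessed barrier was built on that. For the geometry, the forecaster expected C2-C5 to be stretched beyond a normal single bond but not broken. It expected O6-H6 to be elongated, with H6 partly bound to C2. The forecaster pictured forming and breaking bonds as about equally advanced, so the transition state should be central.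

The RGD1 data set gives the saddle point and the energies: electronic energies at B3LYP-D3/TZVP in the gas phase, each side as the set optimised it, each molecule on its own. Ours, on the set's geometries, are the bond orders (Wiberg, IAO basis) and the IAO charges, at B3LYP-D3(BJ)/def2-SVP. The set assigned the saddle point to this reaction with a trained classifier, and it reports no path followed from it at a DFT level.

Take the geometry of the four-atom ring, beginning with the hydroxyl bond. The optimised saddle point has O6-H6 at 1.14 Å at the transition state. The forecast of 1.30 Å for O6-H6 came out 0.16 Å too long. What about the bond between the two imine carbons? Here the structure shows C2-C5 at 2.22 Å. On this length, the forecast of 2.05 Å for C2-C5 came out 0.17 Å too short. The two forming bonds complete the ring, with H6-C2 at 1.50 Å and O6-C5 at 1.78 Å.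

How much bonding sits in those distances? For the breaking pair, the bond order of C2-C5 at the transition state, 0.29, is smaller than that of O6-H6, 0.46. For the forming pair, the bond order of O6-C5 at the transition state, 0.50, is larger than that of H6-C2, 0.31. Now express each bond as a share of its own change between reactant and product. C2-C5 has made 70% of its change in bond order at the transition state, and O6-H6 has made 47% of its change in bond order. On the forming side, O6-C5 has made 47% of its change in bond order, and H6-C2 has made 34% of its change in bond order. Over the whole ring, the four forming and breaking bonds have made 50% of their change in bond order on average. As for the look of the saddle point: the blind forecast that the transition state would be central holds: the saddle point is central.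

That leaves the energies. Between reactants and products the calculation finds a reaction energy that comes to -3.4 kcal/mol. For the way back there is a reverse barrier above the separate products that comes to 77.3 kcal/mol. And how high is the forward climb? The data set has a barrier of 73.9 kcal/mol above the separate reactants. The blind forecast of 58.0 kcal/mol for the barrier came out 15.9 kcal/mol too low.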